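Notes to self, reading the drawing first: `COC(=O)[C:7](C)=[N+:8]=[N-:9].CCCC[C:2]#[CH:3]>>CCCC[C:2]1=[CH:3][N:9]=[N:8][C@:7]1(C)C(=O)OC`. C7 carries a methyl group and the ester group, and it is joined to N8 and then N9. On the other partner, C2 bears the butyl chain and C3 bears one hydrogen. Two bonds form, C7-C2 and N9-C3, and a ring of five atoms closes through C2, C3, N9, N8 and C7. C7-N8 drops to a single bond, and C2-C3 drops to a double bond.

The step drawn here, read from left to right, is a 1,3-dipolar cycloaddition of a diazo compound to an alkyne.

The forecaster reasoned that the ester group on C7 should make the diazo compound a bit less reactive toward an alkyne with only a butyl group on it. It reasoned that the methyl group on C7 and the butyl group on C2 should make the transition state cost more. The forecaster judged the barrier to lie around the middle of the range for additions of this kind. It expected an exothermic reaction because two pi bonds would be traded for two sigma bonds and the product would be a conjugated cyclic azo compound.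

In the calculation the reacting atoms form a ring of five atoms at the transition state. The shape is s-trans: the oxygen of the carbonyl group on C7 lies on the side of its bond to C7 away from the double bond C7-N8.

Now for the height of that saddle point. The level is ωB97M-V/def2-TZVP//B3LYP-D3(BJ)/def2-SVP in the gas phase, the energies are given in electronic energy and a barrier is counted from the separated molecules, unless something else is named. The calculation arrives at a barrier that comes to 17.9 kcal/mol in electronic energy above the separated molecules at ωB97M-V/def2-TZVP//B3LYP-D3(BJ)/def2-SVP in the gas phase. As to the height of the climb, the blind forecast of 22.0 kcal/mol for the barrier in electronic energy above the separated molecules at ωB97M-V/def2-TZVP//B3LYP-D3(BJ)/def2-SVP in the gas phase turned out 4.1 kcal/mol too high.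

Next, the other kinds of energy, going up the ladder from that bare electronic value. With zero-point energy there is a barrier that comes to 19.1 kcal/mol in electronic energy with zero-point energy above the separated molecules at ωB97M-V/def2-TZVP//B3LYP-D3(BJ)/def2-SVP in the gas phase. Enthalpy gives a barrier that comes to 18.5 kcal/mol in enthalpy above the separated molecules at ωB97M-V/def2-TZVP//B3LYP-D3(BJ)/def2-SVP in the gas phase.

The free energy of activation is the difference in free energy between the saddle point and the starting state, the quantity that enters the rate constant.

The harmonic treatment gives a barrier that comes to 33.0 kcal/mol in free energy (harmonic, 1 atm) above the separated molecules at ωB97M-V/def2-TZVP//B3LYP-D3(BJ)/def2-SVP in the gas phase. Switching the standard state leaves a barrier that comes to 31.1 kcal/mol in free energy (harmonic, 1 M) above the separated molecules at ωB97M-V/def2-TZVP//B3LYP-D3(BJ)/def2-SVP in the gas phase. Treating the low modes after Grimme yields a barrier that comes to 33.6 kcal/mol in free energy (low modes after Grimme, 1 atm) above the separated molecules at ωB97M-V/def2-TZVP//B3LYP-D3(BJ)/def2-SVP in the gas phase. The same treatment at the other standard state yields a barrier that comes to 31.7 kcal/mol in free energy (low modes after Grimme, 1 M) above the separated molecules at ωB97M-V/def2-TZVP//B3LYP-D3(BJ)/def2-SVP in the gas phase.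

All of that starts from the separated molecules. The complex of the two partners is the second zero. Starting from that complex, the calculation has a barrier that comes to 24.1 kcal/mol in electronic energy above the complex of the two partners at ωB97M-V/def2-TZVP//B3LYP-D3(BJ)/def2-SVP in the gas phase. The free-energy version is a barrier that comes to 27.3 kcal/mol in free energy (harmonic, 1 atm) above the complex of the two partners at ωB97M-V/def2-TZVP//B3LYP-D3(BJ)/def2-SVP in the gas phase.

Last question: where does the step lead?

The step shows a reaction energy that comes to -38.1 kcal/mol in electronic energy between the minima at the two ends of the path at B3LYP-D3(BJ)/def2-SVP in the gas phase. It also shows a reaction energy that comes to -43.1 kcal/mol in electronic energy between the minima at the two ends of the path at ωB97M-V/def2-TZVP//B3LYP-D3(BJ)/def2-SVP in the gas phase. The two sides show a reaction energy that comes to -49.7 kcal/mol in electronic energy between the separate, relaxed molecules of the two sides at ωB97M-V/def2-TZVP//B3LYP-D3(BJ)/def2-SVP in the gas phase. The blind forecast of -35.0 kcal/mol for the reaction energy in electronic energy between the separate, relaxed molecules of the two sides at ωB97M-V/def2-TZVP//B3LYP-D3(BJ)/def2-SVP in the gas phase turned out 14.7 kcal/mol too high.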